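Notes to self, one anionic step, for later: `FC(F)(F)c1ccc[c:3]([CH-:6][O:8][CH2:9][CH:5]=[CH2:7])c1>>FC(F)(F)c1ccc[c:3]([C@@H:6]([CH2:7][CH:5]=[CH2:9])[O-:8])c1`. On the left, C6 carries the formal negative charge and one hydrogen. It sits between O8 and the aromatic carbon C3, and the ring has a trifluoromethyl group two ring bonds away from C3. On the other side of O8 comes the allyl chain: C9 is a methylene, C5 the inner alkene carbon with its hydrogen, and C7 the terminal methylene of the double bond. On the right, the negative charge stands on O8, and C6 is a stereocentre bearing hydrogen, the aryl ring, O8 and C7. The double bond there lies between C5 and C9.

As drawn, from left to right, this step is a [2,3]-Wittig rearrangement.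

Reading the two drawings against each other, C7-C6 forms and C9-O8 breaks. C7-C5 drops to a single bond, and C5-C9 rises to a double bond. At the saddle point, five of the six labelled atoms form a ring, and C3-C6, a bond that changes only in its computed order, lies outside it.

The saddle point and the minima on both sides were optimised at B3LYP-D3(BJ)/def2-SVP, and every other level here is a single point on those geometries. Open questions for this one saddle point: how high is the barrier at the geometry's own level, how far does the number differ at each other level, and what reaction energy goes with each?

The setting, unless another is named: electronic energy, B3LYP-D3(BJ)/def2-SVP, the gas phase, with a barrier measured from the reactant at its lowest located minimum. The calculation gives the path from `C=CCO[CH-]c1cccc(C(F)(F)F)c1` to the saddle point a barrier that comes to 6.4 kcal/mol in electronic energy above the reactant at its lowest located minimum at B3LYP-D3(BJ)/def2-SVP in the gas phase. The full step to `C=CC[C@@H]([O-])c1cccc(C(F)(F)F)c1` comes with a -17.7 kcal/mol reaction energy in electronic energy between the reactant and the product, each at its lowest located minimum at B3LYP-D3(BJ)/def2-SVP in the gas phase.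

The next level differs from the geometry's own in its basis set alone. Its single points yield a barrier that comes to 5.9 kcal/mol in electronic energy above the reactant at its lowest located minimum at B3LYP-D3(BJ)/6-31G(d)//B3LYP-D3(BJ)/def2-SVP in the gas phase. From B3LYP-D3(BJ)/def2-SVP to B3LYP-D3(BJ)/6-31G(d)//B3LYP-D3(BJ)/def2-SVP the barrier, counted from the reactant at its lowest located minimum, moves by 0.5 kcal/mol: the two values count as about the same; both barriers are in electronic energy in the gas phase. For the whole step, this single-point calculation has a -20.3 kcal/mol reaction energy in electronic energy between the reactant and the product, each at its lowest located minimum at B3LYP-D3(BJ)/6-31G(d)//B3LYP-D3(BJ)/def2-SVP in the gas phase.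

The last level differs in both functional and basis set. Here the saddle point stands at a barrier that comes to 11.6 kcal/mol in electronic energy above the reactant at its lowest located minimum at ωB97X-D/def2-TZVP//B3LYP-D3(BJ)/def2-SVP in the gas phase. From B3LYP-D3(BJ)/def2-SVP to ωB97X-D/def2-TZVP//B3LYP-D3(BJ)/def2-SVP the barrier, counted from the reactant at its lowest located minimum, rises by 5.2 kcal/mol; both barriers are in electronic energy in the gas phase. The two end points are separated by a -22.5 kcal/mol reaction energy in electronic energy between the reactant and the product, each at its lowest located minimum at ωB97X-D/def2-TZVP//B3LYP-D3(BJ)/def2-SVP in the gas phase.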